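What could the forecaster see? I start there. It saw the two drawn structures, the bonds that change, the level and the medium. It saw no energy and no length from any calculation. I put myself in the same seat and look at the reaction, `O[CH2:9][OH:7].C/[N:6]=[N:2]/N>>O[CH:9]=[O:7].C[NH:6][NH:2]N`.

I name the molecules before anything else: partner A is `O[CH2:9][OH:7]`, which bears H7, O7, H9 and C9, and partner B is `C/[N:6]=[N:2]/N`, which bears N2 and N6. Now I walk round the drawing. H9 sits on C9. H7 sits on O7. O7 is bonded to C9. On the other molecule N6 carries the methyl group and N2 carries the amino group. C9-H9 breaks and H9-N6 forms. O7-H7 breaks and H7-N2 forms. C9-O7 rises to a double bond. N2-N6 drops to a single bond. I count the reacting atoms: C9, H9, N6, N2, H7, O7. That is a ring of six atoms. Two hydrogens cross from one molecule to the other.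

Now the forecaster's reasoning, kept short. The forecaster pictured H9 moving as a hydride-like hydrogen and H7 moving as a proton. It reasoned that the second hydroxyl group on C9 should help the carbon give up H9. It thought that the amino group would feed electron density into the nitrogen-nitrogen double bond, so that N6 would be a reluctant taker of H9. The forecaster expected the proton part to be cheap. It expected the hydride part to carry the cost of the barrier. From that it guessed a barrier of the kind it held to be typical of cyclic transfer hydrogenations. The forecaster assumed that the step would release energy while still having a real barrier to cross, and it inferred that the transition state should be central. On that ground it guessed a stretched length for the breaking bond to H9 and a length for the new bond from H7 to nitrogen.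

I commit to that and turn to the calculation. Geometry comes before energy. The saddle point at this level has lengths of 1.31 Å for H9-N6 and 1.26 Å for H7-N2 and 1.37 Å for C9-H9 and 1.22 Å for O7-H7 at the transition state. I want bond orders next, and they need a definition: the charges are IAO charges and the bond orders are of Wiberg's kind, in the IAO basis, at B3LYP-D3(BJ)/def2-SVP. With that fixed, the four forming and breaking bonds have made 49% of their change in bond order on average at the transition state. The same analysis gives a synchronicity of 0.98 at the transition state. On the course of the path, along the path the bonds change in one stage.

Now I need the height. I state the convention once: barriers are counted from the complex of the two partners; unless something else is named they are given in electronic energy, in the gas phase, at ωB97M-V/def2-TZVP//B3LYP-D3(BJ)/def2-SVP. At this level of theory, on this one geometry the barrier above the complex of the two partners comes to 39.9 kcal/mol at B3LYP-D3(BJ)/def2-SVP, 46.5 kcal/mol at M06-2X/def2-TZVP and 47.6 kcal/mol at ωB97M-V/def2-TZVP. For the two ends, the calculation gives a reaction energy of 3.8 kcal/mol in electronic energy between the minima at the two ends of the path at ωB97M-V/def2-TZVP//B3LYP-D3(BJ)/def2-SVP in the gas phase.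

Where does the cost sit? I split it between the two molecules, and at this level the electronic distortion energy of partner A at B3LYP-D3(BJ)/def2-SVP, 51.7 kcal/mol, is larger than that of partner B, 8.3 kcal/mol.

Now the guesses, one at a time. On the height: the blind forecast of 28.0 kcal/mol for the barrier in electronic energy above the complex of the two partners at ωB97M-V/def2-TZVP//B3LYP-D3(BJ)/def2-SVP in the gas phase came out 19.6 kcal/mol too low. On the look of the saddle point: the blind forecast that the transition state would be central holds: this is a central transition state. On the new bond to nitrogen: the blind forecast of 1.30 Å for H7-N2 at the transition state came out 0.04 Å too long, which counts as a hit. On the breaking bond at carbon: the forecast of 1.35 Å for C9-H9 came out 0.02 Å too short, which counts as a hit.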